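On seeing the structures, the forecaster thought of a hydrogen shift across a diene. The starting material is `C=C/C=C\[C@@H](C)C(F)(F)F` and the product is `C/C=C\C=C(\C)C(F)(F)F`; with labels on the reacting atoms the step reads `C[C@@H:5](C(F)(F)F)/[CH:1]=[CH:3]\[CH:2]=[CH2:6]>>C/[C:5](C(F)(F)F)=[CH:1]/[CH:3]=[CH:2]\[CH3:6]`. H5 sits on C5, the saturated carbon that also carries a methyl group and the trifluoromethyl group. C5 is joined to C1, and the chain runs on through C3 and C2 to the methylene end C6. The H5-C5 bond breaks and the H5-C6 bond forms. As drawn, C5-C1 rises to a double bond and C1-C3 drops to a single bond. In the same way C3-C2 rises to a double bond and C2-C6 drops to a single bond.

The forecaster pictured the hydrogen passing from one end of the chain to the other through a cyclic arrangement of the reacting atoms, and it reasoned that there would be no intermediate. The forecaster argued that the methyl group makes C5 tertiary, and it thought that this should loosen the breaking bond somewhat. The trifluoromethyl group was expected to do nothing much for the transition state electronically. The forecaster concluded that the barrier should stay close to what it thought usual for hydrogen shifts of this kind, and that the tertiary carbon would take something off it. For the geometry, the forecaster reasoned that the hydrogen would sit almost evenly between the two carbons. A tertiary donor carbon was expected to stretch the breaking bond, while the energy of the step was expected to pull it back. The forecaster judged that these two effects would cancel, so it guessed equal lengths for both partial bonds and a central transition state.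

Now to the optimised saddle point, beginning with the bond being made. The calculation finds H5-C6 measuring 1.40 Å at the transition state. On that distance, the forecast of 1.40 Å for H5-C6 is exactly the calculated value and counts as a hit. The bond being given up starts with H5-C5 measuring 1.10 Å at the reactant end of the path, and the saddle point has H5-C5 measuring 1.46 Å at the transition state. The forecast of 1.40 Å for H5-C5 is 0.06 Å shorter than the calculated value and counts as a hit.

How far have the two bonds to hydrogen come at that point? A word on terms: by bond order is meant the Wiberg bond order in the IAO basis, by charge the IAO charge, at B3LYP-D3(BJ)/def2-SVP. In the computed structure H5-C6 has made 50% of its change in bond order at the transition state, and H5-C5 has made 54% of its change in bond order. The carbon chain shows a C5-C1 bond order of 1.31 and a C1-C3 bond order of 1.49. Its other two bonds have a C3-C2 bond order of 1.44 and a C2-C6 bond order of 1.39. As to where the saddle point lies along the path, the blind forecast that the transition state would be central holds: this is a central transition state.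

What remains is the height of the climb. For the convention, energies are given in electronic energy at M06-2X/def2-TZVP//B3LYP-D3(BJ)/def2-SVP in the gas phase, unless something else is named, and a barrier is counted from the minimum at the reactant end of the path. The shift of H5 comes out with a barrier of 39.4 kcal/mol in electronic energy above the minimum at the reactant end of the path at M06-2X/def2-TZVP//B3LYP-D3(BJ)/def2-SVP in the gas phase. Against this number, the blind forecast of 36.0 kcal/mol for the barrier in electronic energy above the minimum at the reactant end of the path at M06-2X/def2-TZVP//B3LYP-D3(BJ)/def2-SVP in the gas phase lies 3.4 kcal/mol under the calculated value.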